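`CC[C@:3]1(CC#N)[CH2:9][C:2](=O)[O:7]1`

How far along its path does the saddle point of this step lie, and how does that compare with other steps of its kind?

The bonds to follow are C9-C3, O7-C2, C9-C2 and C3-O7, all four between labelled atoms of this reaction as drawn: `CC[C@:3]1(CC#N)[CH2:9][C:2](=O)[O:7]1>>CC[C:3](CC#N)=[O:7].O=[C:2]=[CH2:9]`.

The step drawn here, read from left to right, is a [2+2] cycloreversion of a beta-lactone to a ketene and a carbonyl compound.

Take the left side of the arrow. The reactant `CC[C@:3]1(CC#N)[CH2:9][C:2](=O)[O:7]1` holds one four-membered ring. Going round that ring you meet C3, C9, C2 and O7, and then C3 again. C2 carries a carbonyl oxygen outside the ring and is also bonded to O7, and that makes the ring a cyclic ester. C9 is a plain methylene between C2 and C3.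

Now the right side. Two molecules stand there: the ketone `CC[C:3](=[O:7])CC#N` and ketene itself, `[CH2:9]=[C:2]=O`. The ketone holds C3 and O7. The ketene holds C2, C9 and the carbonyl oxygen of the reactant.

To get from left to right, the ring has to open at two opposite sides. C9-C3 breaks. O7-C2 breaks. These are the two bonds that break, and no atoms that start apart end up joined. The two remaining ring bonds stay in place and change in order. C9-C2 rises to a double bond, which gives the ketene its carbon-carbon double bond. C3-O7 rises to a double bond, which gives the ketone its carbonyl group.

What sits at the reacting atoms? C3 bears an ethyl group and a cyanomethyl group, and the cyano group stands one methylene away from C3. With O7 and C9 as its other two neighbours, C3 is the one stereocentre of the reactant, drawn with a defined configuration. The ketone has no stereocentre. C9 bears two hydrogens and no other group. C2 carries only its carbonyl oxygen beyond the ring atoms. O7 has no other neighbour. The ethyl and cyanomethyl groups both stay on C3 in the ketone, and none of their own bonds is among the four that change.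

That is the whole of the step: two bonds that break, two that gain double-bond character, and one ring opened into two molecules.

Counted from the minimum at the reactant end of the path, the energies are electronic, at B3LYP-D3(BJ)/def2-SVP in the gas phase; how far a bond has come is measured by the share made of its change in Wiberg bond order from end to end of the path. This step's barrier is 53.2 kcal/mol and its reaction energy +25.0 kcal/mol. The saddle point has C9-C3 at 2.23 Å (bond order 0.35) and O7-C2 at 1.81 Å (bond order 0.42). The 143 steps of its class, computed alike, have a median of 62% for how far the two breaking bonds have come at the saddle point, and eight of ten lie between 55% and 68%; here it is 62% on the mean: this step lies inside that span. Halved at the median of their reaction energies, +25.4 kcal/mol, these steps show a median of 57% at the saddle points of the less uphill half and of 65% in the other half: in this class the bonds have come less far at the saddle points of the less uphill steps; this step is of the less uphill half. Three classes computed alike, in the order of their median reaction energies, each with that median and with the median of how far the bonds have come at its saddle points: a 1,3-dipolar cycloaddition of an azomethine ylide to an alkene, 258 steps: -43.0 kcal/mol, 27%; a 1,3-dipolar cycloaddition of a sulfine (a thiocarbonyl oxide) to an alkene, 299 steps: -30.6 kcal/mol, 37%; this step's class, 143 steps: +25.4 kcal/mol, 62%. A next step of this step's class has 7 points to allow for around the class's median: eight of ten or more of its steps keep within that; less far the less uphill that next step is. At the more reliable ωB97M-V/def2-TZVP the median reaction energy for the 1,3-dipolar cycloaddition of an azomethine ylide to an alkene would be about -52 kcal/mol in place of -43.0 kcal/mol. At ωB97M-V/def2-TZVP the median reaction energy for the 1,3-dipolar cycloaddition of a sulfine to an alkene would be about -27 kcal/mol in place of -30.6 kcal/mol.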